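`CCC[C-:3]([N+:1]#[C:9]C)[CH:5]=[C:6](C)[CH3:4]`

Which bonds have to be made and broken? Take H4-C9 and H4-C4, and read them off the reaction as drawn: `CCC[C-:3]([N+:1]#[C:9]C)[CH:5]=[C:6](C)[CH3:4]>>CCC[C:3](/[N:1]=[CH:9]/C)=[CH:5]/[C:6](C)=[CH2:4]`. The step drawn here, read from left to right, is a [1,6] shift of hydrogen from a methyl group, cis to the dipole on the far carbon of the vinyl group, to the nitrile carbon of a C-vinyl nitrile ylide, giving a 2-azatriene. What does the reactant hold? N1 carries a formal positive charge and a triple bond to C9, and C3, its other neighbour, carries a formal negative charge. C9 bears a methyl group. C3 bears a propyl group and the vinyl carbon C5. C6, at the far end of the vinyl group, bears two methyl groups; C4 is the carbon of one of them, and H4 sits on it. What has to happen at C4? H4-C4 breaks, and C4 ends as a methylene end with two hydrogens. What has to happen at C9? H4-C9 forms as H4 passes from C4, and C9 ends with a hydrogen, its methyl group and a double bond to N1. Along the chain, C4-C6 rises to a double bond, C6-C5 drops to a single bond, and C5-C3 rises to a double bond. The product carries no formal charges. Nothing was optimised in a solvent model: the gas-phase geometries are kept, and the energy in such a model is computed on them as they are; the zero of every barrier is the reactant at its lowest located minimum; the barriers told here are electronic energies, all at B3LYP-D3(BJ)/def2-SVP. This step's barrier is 11.2 kcal/mol in the gas phase and 11.7 kcal/mol in a conductor-like polarizable continuum model of toluene; that makes a shift of +0.5 kcal/mol. Across the 166 steps counted in this class, the shift of the barrier has +0.6 kcal/mol as its median and +0.4 kcal/mol to +0.8 kcal/mol as the span of eight in ten; this step, itself counted, lies within that span. When a further step of the class is taken up, the estimate of the barrier in the conductor-like model of toluene is the value in the gas phase plus 0.6 kcal/mol; that estimate has a margin of 0.2 kcal/mol, the farthest that the span runs from its median; the margin is as wide as the shift scatters in the class and says nothing of a model's accuracy. Carried out on this step, the rule gives 11.2 kcal/mol plus 0.6 kcal/mol, that is 11.8 kcal/mol; computed in the conductor-like model of toluene, the barrier is 11.7 kcal/mol, so that 0.1 kcal/mol lies between the two, inside the margin; with nothing added the gap would be 0.5 kcal/mol.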